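`C[N:4]1[C@H](CO)[CH2:1]1`

A: Begin with the ring in which the bonds change. At the saddle point the reacting atoms C1, H1 and N4 form a ring of three atoms.

B: Show me the step itself.

A: The reactant is `C[N:4]1[C@H](CO)[CH2:1]1`, an aziridine whose nitrogen carries a methyl group and whose stereocentre carries a hydroxymethyl group. C1 is the methylene carbon of the aziridine, bonded directly to N4. H1 leaves C1 and goes to N4: C1-H1 breaks and N4-H1 forms. The product is `C[NH+:4]1[C@H](CO)[CH-:1]1`.

B: So the hydrogen moves between two atoms that are already bonded to each other, and the aziridine ring stays closed.

A: Yes. As drawn, the product has a positive formal charge on N4, which now has four bonds, and a negative formal charge on C1, which keeps one hydrogen. The two charges sit on neighbouring atoms.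

B: Then there are two things to ask. How high is the climb to the saddle point? And how much does that number move when the level of theory is changed?

A: A word on the setting before any number: energies are given in electronic energy at B3LYP-D3(BJ)/def2-SVP in the gas phase, unless something else is named, and a barrier is counted from the minimum at the reactant end of the path. The saddle point and the minima on both sides of it were optimised there, and every other level is a single point on those geometries.

B: Start with the geometry's own level, then.

A: For the hydrogen shift the calculation gives a barrier of 72.2 kcal/mol in electronic energy above the minimum at the reactant end of the path at B3LYP-D3(BJ)/def2-SVP in the gas phase. For the product side it gives a reaction energy of 45.5 kcal/mol in electronic energy between the minima at the two ends of the path at B3LYP-D3(BJ)/def2-SVP in the gas phase.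

B: Keep the functional and the basis set, and take the dispersion term away. What remains?

A: The calculation then gives a barrier of 72.5 kcal/mol in electronic energy above the minimum at the reactant end of the path at B3LYP/def2-SVP//B3LYP-D3(BJ)/def2-SVP in the gas phase. On that term, at B3LYP-D3(BJ)/def2-SVP, in electronic energy, the D3(BJ) dispersion term moves the barrier, counted from the minimum at the reactant end of the path, by 0.4 kcal/mol, which counts as about the same. The reaction energy comes out as a reaction energy of 46.2 kcal/mol in electronic energy between the minima at the two ends of the path at B3LYP/def2-SVP//B3LYP-D3(BJ)/def2-SVP in the gas phase.

B: Now another functional, with the other basis set.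

A: Here the calculation gives a barrier of 72.5 kcal/mol in electronic energy above the minimum at the reactant end of the path at M06-2X/def2-TZVP//B3LYP-D3(BJ)/def2-SVP in the gas phase. Against the starting level, going from B3LYP-D3(BJ)/def2-SVP to M06-2X/def2-TZVP//B3LYP-D3(BJ)/def2-SVP, in electronic energy in the gas phase, moves the barrier, counted from the minimum at the reactant end of the path, by 0.3 kcal/mol, which counts as about the same. Between the two ends of the path it finds a reaction energy of 45.2 kcal/mol in electronic energy between the minima at the two ends of the path at M06-2X/def2-TZVP//B3LYP-D3(BJ)/def2-SVP in the gas phase.

B: One functional is left, in that same basis set. What does it give for the two ends?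

A: The calculation gives a reaction energy of 44.2 kcal/mol in electronic energy between the minima at the two ends of the path at ωB97M-V/def2-TZVP//B3LYP-D3(BJ)/def2-SVP in the gas phase.

B: And the barrier?

A: It comes out as a barrier of 70.3 kcal/mol in electronic energy above the minimum at the reactant end of the path at ωB97M-V/def2-TZVP//B3LYP-D3(BJ)/def2-SVP in the gas phase.

B: How does that stand against the level of the geometry?

A: According to the calculation, going from B3LYP-D3(BJ)/def2-SVP to ωB97M-V/def2-TZVP//B3LYP-D3(BJ)/def2-SVP, in electronic energy in the gas phase, lowers the barrier, counted from the minimum at the reactant end of the path, by 1.9 kcal/mol.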